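Reading the drawing for later: in `C(CCc1n[c:1]([Cl:4])c(n1C)[C@@H]1CC(=NN1C(C)=O)c1cc(c(OC)c(OC)c1)OC)C.C[NH:7]C>>C[NH+:7]([c:1]1c([C@@H]2CC(=NN2C(=O)C)c2cc(OC)c(OC)c(c2)OC)n(c(n1)CCCC)C)C.[Cl-:4]`, C1 carries Cl4, and its two ring neighbours are a nitrogen with no group on it and a carbon that bears a second ring. N7 of the dimethylamine carries two methyl groups and one hydrogen. The substrate has two five-membered rings joined by a single bond. C1 lies in the ring with the butyl group and the methyl on nitrogen, and the other ring holds an acetyl group on nitrogen and a trimethoxyphenyl group on carbon.

Two bond changes: C1-N7 forms and C1-Cl4 breaks. In the product N7 keeps its hydrogen and bears a formal positive charge, and Cl4 stands alone as chloride. As drawn, the step is an attack by a neutral amine on a heteroaryl carbon that bears chlorine.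

Open questions: how high is the barrier of this one saddle point, what happens to the number when the kind of energy changes, and what happens when the count begins elsewhere?

Note to self: barriers count from the isolated molecules, in gas-phase electronic energy, unless said otherwise. The neural network potential OrbMol v2 supplied coordinates and energies.

The bare electronic energy gives this step a barrier of 30.7 kcal/mol above the separated molecules, in electronic energy. The path began from one initial conformer.

Next kind of energy: free energy. The treatment of low modes after Grimme places each vibration's entropy between that of a harmonic oscillator and that of a free rotor, closer to the rotor the softer the vibration, while zero-point energy and enthalpy stay harmonic. Free energy (298 K, 1 atm, low modes after Grimme) in place of electronic energy lifts the barrier counted from the separated molecules by 13.8 kcal/mol. The same saddle point then carries a barrier of 44.5 kcal/mol above the separate molecules, in free energy.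

Now the other question: from where is the barrier counted? The electronic barrier is 6.6 kcal/mol higher from the complex of the two partners than from the isolated molecules. The step also has a barrier of 37.3 kcal/mol above the partners' complex, in electronic energy. Beside it stands a barrier of 38.5 kcal/mol above the complex of the two partners, in free energy.

Last question: where does the step lead? The step has a -18.3 kcal/mol reaction energy between the two end minima, where the products lie together as an ion pair (from the complex, not from the separated molecules), in electronic energy. The potential approximates ωB97M-V/def2-TZVPD. The energy of the saddle point was lowered by three tenths of a kcal/mol, a shift fitted to DFT on similar steps.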